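The forecaster could see the structures, the bonds that change, the level and the medium, and it could see no number of the calculation. The reaction as drawn is `C1CC([NH2+:9][BH3-:1])C1.C1CC1[N:3]=[CH2:8]>>C1CC([NH:9][BH2:1])C1.C1CC1[NH:3][CH3:8]`. As drawn, from left to right, this step is a transfer of two hydrogens from an amine borane to an imine. Partner A is `[BH3-:1][NH2+:9]C1CCC1`, which bears B1, N9, H1 and H9, and partner B is `[CH2:8]=[N:3]C1CC1`, which bears N3 and C8.

In partner A, B1 and N9 are bonded to each other; B1 bears H1, and N9 bears H9 and a four-membered ring. As drawn, B1 carries a formal negative charge and N9 a formal positive one. Both are neutral on the product side. In partner B, N3 carries a three-membered ring and is double-bonded to the methylene carbon C8. Across the reaction H9-N3 and H1-C8 form, H9-N9 and B1-H1 break, and C8-N3 drops to a single bond.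

Looking at these structures, the forecaster reasoned that H1 would move as a hydride from B1 to C8 and that H9 would move as a proton from N9 to N3. The forecaster thought the cyclopropyl group on N3 would slightly reduce the basicity of that nitrogen and make the proton transfer lag. It expected the hydride transfer to the unsubstituted methylene carbon C8 to be the more advanced of the two events. The forecaster concluded that H1-C8 should be somewhat shorter than H9-N3 at the transition state. The forecaster pictured the hydride roughly midway between B1 and C8, and it thought the proton would still be mostly on N9. From this picture the forecaster concluded that the transition state would be central. For the height of the barrier the forecaster reasoned from uncatalysed transfers of this kind, and it assumed that the cyclic arrangement of the atoms would keep the barrier from being higher.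

Now the energies. Energies are given in electronic energy at B3LYP-D3(BJ)/def2-TZVP//B3LYP-D3(BJ)/def2-SVP in the gas phase and a barrier is counted from the separated molecules, unless something else is named. Across the whole step the calculation gives a -28.0 kcal/mol reaction energy at B3LYP-D3(BJ)/def2-TZVP//B3LYP-D3(BJ)/def2-SVP in the gas phase, in electronic energy, between the separate, relaxed molecules of the two sides. The climb comes out first as a 7.4 kcal/mol barrier at B3LYP-D3(BJ)/def2-SVP in the gas phase, in electronic energy, above the separated molecules. Its companion figure is a 12.2 kcal/mol barrier at B3LYP-D3(BJ)/def2-TZVP//B3LYP-D3(BJ)/def2-SVP in the gas phase, in electronic energy, above the separated molecules. The blind forecast of 22.0 kcal/mol for the barrier in electronic energy above the separated molecules at B3LYP-D3(BJ)/def2-TZVP//B3LYP-D3(BJ)/def2-SVP in the gas phase turned out 9.8 kcal/mol too high.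

Next, the cost of reaching the shape at the transition state. The electronic distortion energy of partner B at B3LYP-D3(BJ)/def2-SVP in the gas phase, 11.4 kcal/mol, is smaller than that of partner A, 27.9 kcal/mol. Against that cost stands an electronic interaction energy of -32.0 kcal/mol between the two distorted partners at the transition state at B3LYP-D3(BJ)/def2-SVP in the gas phase.

On the nitrogen side the calculation shows an H9-N3 distance of 1.35 Å at the transition state. The forecast of 1.55 Å for H9-N3 turned out 0.20 Å too long. On the carbon side the optimised structure has an H1-C8 distance of 1.50 Å. The forecast of 1.50 Å for H1-C8 turned out exactly right, which counts as a hit. Within partner A the path opens with an H9-N9 distance of 1.04 Å at the reactant end of the path and a B1-H1 distance of 1.23 Å. At the saddle point these bonds stand at an H9-N9 distance of 1.24 Å at the transition state and a B1-H1 distance of 1.36 Å. The path closes with an H9-N3 distance of 1.02 Å at the product end of the path and an H1-C8 distance of 1.11 Å.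

By bond order is meant the Wiberg bond order in the IAO basis, by charge the IAO charge, at B3LYP-D3(BJ)/def2-SVP. How far has each bond come? The bond order of H9-N3 at the transition state, 0.40, and that of H1-C8, 0.36, are about the same, and the bond order of H9-N9 at the transition state, 0.49, is smaller than that of B1-H1, 0.58. The saddle point also has C8-N3 with a bond order of 1.46 at the transition state and B1-N9 with a bond order of 0.93. For the forming bonds, H9-N3 has made 37% of its change in bond order, and H1-C8 has made 38% of its change in bond order. For the breaking bonds, H9-N9 has made 38% of its change in bond order, and B1-H1 has made 41% of its change in bond order. On average the four forming and breaking bonds stand at 38% of their change in bond order. At the transition state, H9-N3, H1-C8, H9-N9 and B1-H1 are about equally far along. The path has a single stage, and along the path H9-N3 and H1-C8 change together. The blind forecast that the transition state would be central does not hold: the transition state is early.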